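The reactant `N#CC[C@H]1C[C@@H:7]2[C:4](=O)[O:8][C@H:6]1[CH:9]=[CH:2]2` has a lactone unit, carbonyl carbon C4 and ring oxygen O8, spanning the ring carbons C7 and C6, and a cyanomethyl group on the ring carbon next to C6; the products are `O=[C:4]=[O:8]` and `N#CC[C@H]1C[CH:7]=[CH:2][CH:9]=[CH:6]1`. The step drawn here, read from left to right, is a retro-Diels-Alder loss of carbon dioxide from the bicyclic adduct of a 2-pyrone and an alkene. C7 and C6 each carry one hydrogen and are the bridgeheads of the skeleton, which is built of six-membered rings. Three two-atom bridges join them: C4 with O8, C2 with C9, and a methylene carbon, bonded to C7, with the carbon bearing the cyanomethyl group. C2 and C9 are the alkene carbons of the reactant, and each carries one hydrogen; C2 is bonded to C7, C9 to C6. Two bonds break, C7-C4 and C6-O8. O8-C4 rises to a double bond, giving the carbon dioxide. C7-C2 rises to a double bond, C9-C6 rises to a double bond, and C2-C9 drops to a single bond. The second product is a cyclohexadiene with the cyanomethyl group on a saturated ring carbon. The barriers told here are electronic energies, all at B3LYP-D3(BJ)/def2-SVP; as its zero a barrier has the reactant at its lowest located minimum; no structure was relaxed in a solvent model: each such model acts on the gas-phase geometries as they are. This step's barrier stands at 33.3 kcal/mol in the gas phase and at 31.1 kcal/mol in a conductor-like polarizable continuum model of acetonitrile: a change of -2.2 kcal/mol. With 400 steps of this class counted, eight of ten shifts lie from -2.4 kcal/mol to -0.8 kcal/mol, around a median of -1.8 kcal/mol; this step is one of the counted; it lies within that span. As for a further step of this class, to get the barrier in the conductor-like model of acetonitrile, take 1.8 kcal/mol off the one in the gas phase, plus or minus 1.0 kcal/mol, the span's greatest distance from the median; the margin speaks of the shift alone and leaves open whether the continuum model is right; at 1.0 kcal/mol the margin is over half of the median's 1.8 kcal/mol: the rule says which way the barrier shifts rather than how far. Taking this step as the case, 33.3 kcal/mol less 1.8 kcal/mol is 31.5 kcal/mol, beside 31.1 kcal/mol computed in the conductor-like model of acetonitrile, so that 0.4 kcal/mol lies between the two, inside the margin; the barrier in the gas phase, left as it is, lies 2.2 kcal/mol from the value computed in the conductor-like model of acetonitrile.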